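Look at the two substrates as drawn, the propanoyl member `CCC(=O)[C@H:3]([CH:9]=[CH2:4])[O:5][C:1](OC)=[CH2:8]` and the 2-pyridyl member `CO[C:1]([O:5][C@@H:3](c1ccccn1)[CH:9]=[CH2:4])=[CH2:8]`. What sits where? In both, C3 bears a hydrogen, the oxygen O5 and the alkene carbon C9, which is double-bonded to C4. O5 leads on to C1, and C1 carries a methoxy group and the methylene end C8. One thing differs: the group on C3, a propanoyl group in one substrate and a 2-pyridyl ring in the other.

Where does that group stand in the reaction? Take the propanoyl case: `CCC(=O)[C@H:3]([CH:9]=[CH2:4])[O:5][C:1](OC)=[CH2:8]>>CCC(=O)/[CH:3]=[CH:9]/[CH2:4][CH2:8][C:1](OC)=[O:5]`. The 2-pyridyl case carries the same labels. C8-C4 forms and O5-C3 breaks. C1-O5 and C3-C9 each rise to a double bond, and C8-C1 and C9-C4 each drop to a single bond. The changed group therefore stands on an atom that loses a bond.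

What would you guess from the structures alone? The forecaster reasoned that the methoxy group on C1 would shift the transition state toward a polarized form. C3 should then carry a partial positive charge. The 2-pyridyl ring should conjugate with the developing C3-C9 double bond and delocalize that charge. A propanoyl carbonyl on C3 should destabilize that charge and offer little conjugation in return. The forecaster concluded that the 2-pyridyl member would have the lower barrier, and it guessed a size for the gap.

For the numbers, what follows is electronic energy at ωB97M-V/def2-TZVP on geometries from B3LYP-D3(BJ)/def2-SVP in the gas phase, with each barrier counted from the reactant at its lowest located minimum, wherever nothing else is named. The members are compared by their boat transition states, and the chair ones are left out. As to the ordering of the two members, the blind forecast that the 2-pyridyl member would have the lower barrier holds: the barrier in electronic energy above the reactant at its lowest located minimum at ωB97M-V/def2-TZVP//B3LYP-D3(BJ)/def2-SVP in the gas phase for the propanoyl member, 26.0 kcal/mol, is higher than that for the 2-pyridyl member, 24.7 kcal/mol. The blind forecast of 3.0 kcal/mol for the gap by which the 2-pyridyl member would lie below the other, both barriers taken in electronic energy above the reactant at its lowest located minimum at ωB97M-V/def2-TZVP//B3LYP-D3(BJ)/def2-SVP in the gas phase, came out 1.7 kcal/mol too large, which counts as a hit. Stated as one difference, the barrier in electronic energy above the reactant at its lowest located minimum at ωB97M-V/def2-TZVP//B3LYP-D3(BJ)/def2-SVP in the gas phase of the propanoyl member lies 1.3 kcal/mol above that of the 2-pyridyl member.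

Now, what do the two saddle points look like? For bonds and charges, the charges are IAO charges and the bond orders are of Wiberg's kind, in the IAO basis, at B3LYP-D3(BJ)/def2-SVP. The atom that carries the change is C3. The bonds to ask about are O5-C3, which breaks, and C8-C4, which forms. O5-C3 is further along than C8-C4 at the transition state of the propanoyl member, and at the transition state of the 2-pyridyl member, C8-C4 is less advanced than O5-C3. And where on the path do the saddle points stand? The transition state is early in both members.

Several measures can be set side by side at once: the two members are about the same in the mean share of their change in bond order that the two forming and breaking bonds have made, the charge on C8, the charge on O5, the charge on C4 and the synchronicity, all at the transition state. What about C3 itself? There, the charge on C3 at the transition state of the propanoyl member, -0.02 e, is more negative than that at the transition state of the 2-pyridyl member, 0.02 e.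

Where does the step end? The products are `CCC(=O)/[CH:3]=[CH:9]/[CH2:4][CH2:8][C:1](=[O:5])OC` and `CO[C:1](=[O:5])[CH2:8][CH2:4]/[CH:9]=[CH:3]/c1ccccn1`, each an ester with C3-C9 drawn as a double bond. On the energy of that step, the reaction energy in electronic energy between the reactant and the product, each at its lowest located minimum at ωB97M-V/def2-TZVP//B3LYP-D3(BJ)/def2-SVP in the gas phase for the 2-pyridyl member, -38.5 kcal/mol, and that for the propanoyl member, -38.2 kcal/mol, are about the same. One more pair of barriers closes the case: the barrier in electronic energy above the reactant at its lowest located minimum at B3LYP-D3(BJ)/def2-SVP in the gas phase for the 2-pyridyl member, 17.4 kcal/mol, is lower than that for the propanoyl member, 18.5 kcal/mol.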